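Which bonds have to be made and broken in `COC(=O)C[C:1](=[O:2])[CH2:4][SiH:6](C)C>>COC(=O)C[C:1]([O:2][SiH:6](C)C)=[CH2:4]`? Si6-O2 forms and Si6-C4 breaks.

As drawn, from left to right, this step is a 1,3-shift of a silyl group from carbon to oxygen.

What is the reactant? It is an open chain with no formal charge. C1 is a ketone carbon: it carries O2 as its carbonyl oxygen, the methylene carbon C4, and a second methylene carbon, unlabelled, that joins it to a methyl ester group. C4 bears two hydrogens and the silicon atom Si6. Si6 bears two methyl groups and one hydrogen, and C4 is its one link to the chain.

Which other bonds change? In the same step C1-O2 drops to a single bond and C4-C1 rises to a double bond. Both of these bonds end at C1, and C1 stands between C4 and O2 on both sides of the arrow.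

What is new in the product? The product is an isomer of the reactant, again uncharged and again without a ring. O2 now bridges C1 and Si6. C1 carries the new carbon-carbon double bond, and C4 is a terminal methylene end with its two hydrogens. Si6 has oxygen as its fourth neighbour, in place of carbon.

What stays as it was? The methyl ester group and the unlabelled methylene carbon hold the same bonds in both structures. The two methyl groups and the hydrogen stay on Si6.

Gas phase, electronic energies, barriers from the reactant at its lowest located minimum; the geometries come from B3LYP-D3(BJ)/def2-SVP.

This step's barrier reads 33.8 kcal/mol at B3LYP/def2-SVP and 34.6 kcal/mol at B3LYP-D3(BJ)/def2-SVP, a move by +0.8 kcal/mol.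

Over 83 steps of the class, computed alike, that change has a median of +1.0 kcal/mol; its middle eight tenths run from +0.1 kcal/mol to +1.7 kcal/mol: this step lies inside that span.

Add the class's median to a barrier at B3LYP/def2-SVP: in eight of ten or more of these steps the sum lay within 0.9 kcal/mol of the barrier at B3LYP-D3(BJ)/def2-SVP; on a next step of the class allow for as much.

For this step the sum is 34.8 kcal/mol and the barrier at B3LYP-D3(BJ)/def2-SVP 34.6 kcal/mol: 0.2 kcal/mol apart, within the allowance; with nothing added the two barriers lie 0.8 kcal/mol apart; this step is one of the 83 steps counted.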